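`C[S@@:9]([CH2:7][C:1](Br)=[CH2:5])=[O:4]`

Take the ring of five reacting atoms at the saddle point of this step, S9, C7, C1, C5 and O4, in the reaction `C[S@@:9]([CH2:7][C:1](Br)=[CH2:5])=[O:4]>>C[S:9][O:4][CH2:5][C:1](Br)=[CH2:7]`. The step drawn here, read from left to right, is a [2,3]-sigmatropic rearrangement of an allylic sulfoxide or selenoxide (the Mislow-Evans type).

What do you have on the left? The reactant `[CH2:5]=[C:1](Br)[CH2:7][S@:9](C)=[O:4]` is a sulfoxide. S9 carries a methyl group, the oxygen O4 through a double bond, and the methylene carbon C7. C7 is joined to C1, and C1 bears a bromine atom and a double bond to the terminal methylene carbon C5. S9 is drawn with a defined configuration, and neither side of the arrow shows a formal charge.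

Which bonds change? You can read five of them off the two drawings. One bond forms and one breaks: C5-O4 forms, and C7-S9 breaks. The other three change their order: C1-C7 rises to a double bond, C5-C1 drops to a single bond, and S9-O4 drops to a single bond.

What stays put? The bromine atom remains on C1, the methyl group remains on S9, and C5 and C7 each carry two hydrogens on both sides of the arrow. Nothing enters and nothing is lost, so the two structures are isomers.

And what is new on the right? The product `[CH2:7]=[C:1](Br)[CH2:5][O:4][S:9]C` is a sulfenate ester. Its new link is the oxygen bridge O4 between S9 and C5, its new terminal methylene carbon is C7, and S9 now bears only the methyl group and O4, with no stereocentre drawn at sulfur.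

Both barriers count from the reactant at its lowest located minimum, at B3LYP-D3(BJ)/def2-SVP in the gas phase, with geometries and harmonic frequencies of that level; in this class one molecule passes through the saddle point. The energy that vibrations keep at absolute zero, the zero-point energy, differs between starting point and saddle point: that difference is added. In electronic energy 13.8 kcal/mol, with zero-point energy 12.9 kcal/mol: this reaction's correction comes to -0.9 kcal/mol. 114 reactions of the class are counted: their median correction is -0.7 kcal/mol, and four of five run from -1.0 kcal/mol to -0.5 kcal/mol. Taking 0.7 kcal/mol off the electronic barrier of each of these reactions gave the one with zero-point energy to within 0.3 kcal/mol in at least four cases in five: the margin to keep. For this reaction the median correction gives 13.1 kcal/mol, the computed barrier 12.9 kcal/mol: a gap of 0.2 kcal/mol, inside the margin. This step's electronic barrier is better taken from ωB97M-V/def2-TZVP, which on the same geometries gives 26.6 kcal/mol.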